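Look at `COC(OC)[C:2]#[N+:4][CH-:5][C:1](C)=[CH2:6]>>COC(OC)[C:2]1=[N:4][CH:5]=[C:1](C)[CH2:6]1`: which bonds have to be made and which broken, going by the atom labels? As drawn, from left to right, this step is a 1,5-electrocyclisation of a C-vinyl nitrile ylide. You make one bond, C2-C6, and you break none.

What stands on the left? An open chain with two formal charges, plus on N4 and minus on C5. N4 has a triple bond to C2, and its other neighbour is C5, which holds one hydrogen. C5 is joined to C1, and C1 carries a methyl group and a double bond to C6, a methylene end.

What stands on the right? A neutral ring of five atoms, with one nitrogen in it. Which other bonds have to be redrawn to reach it? C1-C6 drops to a single bond and C5-C1 rises to a double bond, while the triple bond at N4 appears as a double bond on this side.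

And what sits at each end of the new bond? At C2 you find a carbon bearing one hydrogen and two methoxy groups; at C6 you find two hydrogens.

The geometries come from B3LYP-D3(BJ)/def2-SVP and stay the same at both levels; the comparison is of electronic energies in the gas phase; by reaction energy is meant the difference between the reactant and the product, each at its lowest located minimum. This step's reaction energy is -43.3 kcal/mol at B3LYP-D3(BJ)/def2-SVP and -42.1 kcal/mol at B3LYP-D3(BJ)/def2-TZVP: a shift of +1.2 kcal/mol. For this class (99 counted steps), shifts run from +0.6 kcal/mol to +1.9 kcal/mol in eight cases of ten, with a median of +1.2 kcal/mol; among those counted, this step lies inside that span. With a further step of this class in hand, the estimate of the reaction energy at B3LYP-D3(BJ)/def2-TZVP is the value at B3LYP-D3(BJ)/def2-SVP plus 1.2 kcal/mol, allowing 0.7 kcal/mol, as far as that span reaches from the median; the margin is on the shift between the two levels alone, not on how accurate either level is. Worked on this step, -43.3 kcal/mol plus 1.2 kcal/mol makes -42.1 kcal/mol: the value at B3LYP-D3(BJ)/def2-TZVP, to the tenth. This step's reaction energy is better taken from ωB97M-V/def2-TZVP, which on the same geometries gives -50.9 kcal/mol.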